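The groups on and next to the reacting atoms can be read off the step as drawn: `C[SiH:8](C)[C@@H:3]1[CH:9]=[CH:2][CH:7]=[C:1]1c1ccco1>>C[SiH:8](C)[C@:1]1(c2ccco2)[CH:3]=[CH:9][CH:2]=[CH:7]1`. The reactant `C[SiH:8](C)[C@@H:3]1[CH:9]=[CH:2][CH:7]=[C:1]1c1ccco1` is built on a five-membered carbon ring that holds two double bonds. Its one saturated ring carbon is C3, which carries a hydrogen and the dimethylsilyl group; the silicon, Si8, bears two methyl groups and a hydrogen of its own, and its fourth bond goes to C3. Directly beside C3 in the ring stands C1, a doubly bonded carbon with no hydrogen, which carries a furan ring joined through the furan carbon next to the oxygen. On the other side of C3 stands C9, and C7 stands beside C1; C2 lies between C9 and C7, and each of these three carbons has one hydrogen and no other substituent. As drawn, from left to right, this step is a [1,5]-sigmatropic shift of a silyl group around a cyclopentadiene ring.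

The silicon starts on C3 and ends on C1, the ring neighbour that bears the furan ring. Si8-C1 forms and Si8-C3 breaks. Within the ring, C1-C7 drops to a single bond and C2-C9 drops to a single bond, while C3-C9 rises to a double bond and C7-C2 rises to a double bond. The product `C[SiH:8](C)[C:1]1(c2ccco2)[CH:3]=[CH:9][CH:2]=[CH:7]1` has the same carbon ring, with its two double bonds now between C3 and C9 and between C2 and C7. C1 is now the saturated ring carbon and bears the dimethylsilyl group and the furan ring on one atom, with no hydrogen. C3 keeps its hydrogen and is now a doubly bonded ring carbon. The two methyl groups, the hydrogen on silicon and the furan ring stay where they are drawn on both sides of the arrow. The carbon that receives the silicon bears the furan ring in reactant and product alike, and the carbon that gives the silicon up bears a hydrogen in both.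

A bond's progress is the share made of its change in Wiberg bond order from end to end of the path; the energies, electronic, in the gas phase, at B3LYP-D3(BJ)/def2-SVP, count from the minimum at the reactant end of the path. 17.5 kcal/mol is the barrier, +8.0 kcal/mol the reaction energy. The saddle point has Si8-C1 at 2.21 Å (bond order 0.37) and Si8-C3 at 2.23 Å (bond order 0.37). At the saddle point the two forming and breaking bonds have come 53% of their way on the mean; its class, 152 steps computed alike, has a median of 51%, with eight of ten from 49% to 54%: this step lies at the upper edge of that span, within a point of its end. Cut in two at their median reaction energy, +1.4 kcal/mol, these steps part so: the half with the lower reaction energies has its saddle points at a median of 50%, the other half at 52%: in this class the bonds have come less far at the saddle points of the steps with the lower reaction energies; this step is of the half with the higher reaction energies. From class to class: of the 87 classes computed alike, the third whose median reaction energies are the most downhill (-107.9 kcal/mol to -31.5 kcal/mol) has its classes' saddle points at a median of 27%, the middle third 39%, the third at the uphill end (-9.5 kcal/mol to +39.7 kcal/mol) 51%; this step's class, at +1.4 kcal/mol, is of the last third; for related steps textbooks know this direction, the more downhill the earlier the saddle point, as the Hammond postulate. Eight of ten or more of the steps of this step's class keep within 3 points of its median; allow for as much on a next step of the class; less far the lower that next step's reaction energy.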